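Student: Where does the thioglycolate thiolate bond to this substrate, and how high is the barrier?

Tutor: Begin with the groups on the reacting atoms in the drawn reaction: `c1(cc(ccc1OC)OC)[C:1](=O)/[CH:4]=[CH:8]/c1sccc1C.C(OC)(C[S-:6])=O>>O(C)c1c(/[C:1](=[CH:4]\[C@H:8](c2c(ccs2)C)[S:6]CC(=O)OC)[O-])cc(cc1)OC`. C8 bears one hydrogen and the thiophene ring with its methyl group. C4 bears one hydrogen and stands between C8 and C1. C1 is the carbonyl carbon, and it carries the dimethoxyphenyl ring. S6 holds the formal negative charge of the thiolate, and a methylene group links it to the ester group. Between the reactants and the product, C8-S6 forms, C4-C8 and the carbonyl bond at C1 drop to single bonds and C1-C4 becomes a double bond. In the product, the formal negative charge sits on the oxygen attached to C1. In kind, the step is a conjugate addition of a thiolate to an unsaturated carbonyl compound. The energies and geometries come from OrbMol v2, a neural network potential. The potential mimics ωB97M-V/def2-TZVPD. A small network taught on similar steps at the potential's target DFT level corrected both geometries and energies.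

Now look at the saddle point. How long is the new bond in that structure? The computation returns C8-S6 at 2.35 Å in the transition state, beside C8-S6 of length 1.89 Å at the product end of the path. For the next numbers, bond orders (Wiberg) and charges come from GFN2-xTB. How far have three of the bonds changed at the saddle point? The optimised structure shows C8-S6 with a bond order of 0.38 at the saddle point, C4-C8 with a bond order of 1.43 and C1-C4 with a bond order of 1.25. Which partner gives electrons? The thioglycolate thiolate has given up electron density at the transition state, and the substrate has taken up electron density at the transition state.

That leaves your second question: what is the barrier, and where does the step finish? Barriers count from the complex of the two partners, as gas-phase electronic energy. The computed climb comes out as an activation barrier of 5.9 kcal/mol. The product side comes with a 1.9 kcal/mol reaction energy from the first minimum to the last. One arrangement and conformer of the partners was followed, and a lower one is not ruled out. The saddle point lies below the separated partners.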